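In the reactant `O=[C:4]1[CH2:8][C:9](C(F)(F)F)=[CH:1][C@@H:5](c2ccccc2)[O:3]1`, a trifluoromethyl group sits on C9 and a phenyl group on C5, so both substituents stand directly on reacting atoms. C5 also carries one hydrogen and is the one stereocentre of the molecule. C9 is doubly bonded to C1, which carries a single hydrogen and no other group. On its other side C9 is joined to C8, a methylene carbon, and C8 is joined to C4, a carbonyl carbon. Besides its carbonyl oxygen, C4 holds the ring oxygen O3, and O3 is joined to C5, which completes the ring. The ring as drawn has six atoms, five carbons and one oxygen.

The reaction takes this ring apart at two places: C8-C4 breaks and C5-O3 breaks, and no bond forms between atoms that were previously unconnected. The remaining ring bonds change in the same step: C8-C9 rises to a double bond, C1-C5 rises to a double bond, O3-C4 rises to a double bond, and C9-C1 drops to a single bond.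

Two molecules result. C4 leaves with both of its oxygens as carbon dioxide, `O=C=O`. The four carbons C8, C9, C1 and C5 make up the open-chain diene `FC(F)(F)[C:9](=[CH2:8])/[CH:1]=[CH:5]\c1ccccc1`. No hydrogen moves: C8 keeps its two, and C1 and C5 keep one each. The trifluoromethyl group stays on C9, an inner carbon of the diene, with the methylene carbon C8 now at one end of the chain. The phenyl group stays on C5, at the other end. C5 is no longer a stereocentre; the double bond between C1 and C5 is drawn in the (Z) form, with the phenyl group and C9 on the same side of it.

As drawn, this reaction is a retro-hetero-Diels-Alder loss of carbon dioxide from a 3,6-dihydro-2-pyranone to a diene; a card of that class is counted over 55 such reactions that we have computed ourselves, each with a path that joins its two ends; all of them are computed here along the path that forms the new stereogenic double bond in the (Z) form, and start from a 3,6-dihydro-2-pyranone with groups at position 6 and on the double bond; of this reaction the same holds, and the card was counted without it. At ωB97M-V/def2-TZVP//B3LYP-D3(BJ)/def2-SVP in the gas phase, all energies are electronic; a barrier counts from the minimum at the reactant end of the path. From 42.1 kcal/mol to 50.2 kcal/mol run the middle eight tenths of the card's barriers; their median, 46.4 kcal/mol, is what the card estimates for this reaction. As an estimate for a member left out, the median of the others has a mean absolute error of 2.9 kcal/mol; for 31% of the members it lies within two kcal/mol. Calculated, this reaction's barrier is 48.1 kcal/mol. That lies inside the span of the card's middle eight tenths. The estimate is 1.7 kcal/mol too low; this miss is smaller than the card's mean error, 2.9 kcal/mol. At the saddle point, C8-C4 measures 1.72 Å to 1.79 Å in eight of ten of the card's reactions; the estimate, their median, is 1.76 Å, the calculated length 1.80 Å, 0.04 Å apart; C5-O3 measures 2.19 Å to 2.29 Å in eight of ten of the card's reactions; the estimate, their median, is 2.25 Å, the calculated length 2.28 Å, 0.03 Å apart. Judged by how far the bond changes have come, the transition state is central.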